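Look first at the left-hand structure, `[C-:6]#[N+:5][c:1]1cccc(C2CC2)c1`. The ring carbon C1 carries N5, and N5 carries the terminal carbon C6. A cyclopropyl group sits on the same ring, meta to C1. Now the right-hand structure, `[N:5]#[C:6][c:1]1cccc(C2CC2)c1`: C1 carries C6, and N5 is the terminal atom. So C1-C6 forms and C1-N5 breaks.

The step drawn here, read from left to right, is a rearrangement of an isocyanide to a nitrile.

How high should the climb be? The forecaster pictured a concerted shift of the aryl group through a triangular transition state. It reasoned that the pi electrons of the ring should ease the bridging. The forecaster judged that a meta cyclopropyl group should have only a marginal effect. The forecaster argued that the nitrile should be favoured because both of its atoms keep a normal valence pattern.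

What do you need before any number? The ground rules: the level is ωB97M-V/def2-TZVP//B3LYP-D3(BJ)/def2-SVP in the gas phase and the energies are given in electronic energy, unless something else is named; a barrier is counted from the reactant at its lowest located minimum.

The calculation finds a barrier in electronic energy above the reactant at its lowest located minimum at ωB97M-V/def2-TZVP//B3LYP-D3(BJ)/def2-SVP in the gas phase that comes to 37.1 kcal/mol. The blind forecast of 38.0 kcal/mol for the barrier in electronic energy above the reactant at its lowest located minimum at ωB97M-V/def2-TZVP//B3LYP-D3(BJ)/def2-SVP in the gas phase was 0.9 kcal/mol too high, which counts as a hit.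

What happens when you add the vibrations? With the zero-point term you arrive at a barrier in electronic energy with zero-point energy above the reactant at its lowest located minimum at ωB97M-V/def2-TZVP//B3LYP-D3(BJ)/def2-SVP in the gas phase that comes to 35.5 kcal/mol. Next comes a barrier in enthalpy above the reactant at its lowest located minimum at ωB97M-V/def2-TZVP//B3LYP-D3(BJ)/def2-SVP in the gas phase that comes to 35.4 kcal/mol. The step to free energy brings a barrier in free energy (harmonic, 1 atm) above the reactant at its lowest located minimum at ωB97M-V/def2-TZVP//B3LYP-D3(BJ)/def2-SVP in the gas phase that comes to 35.6 kcal/mol.

The treatment of low modes after Grimme places each vibration's entropy between that of a harmonic oscillator and that of a free rotor, nearer the rotor the softer the vibration, and it leaves zero-point energy and enthalpy harmonic. Apply it and you have a barrier in free energy (low modes after Grimme, 1 atm) above the reactant at its lowest located minimum at ωB97M-V/def2-TZVP//B3LYP-D3(BJ)/def2-SVP in the gas phase that comes to 35.6 kcal/mol. Change the standard state as well and you reach a barrier in free energy (low modes after Grimme, 1 M) above the reactant at its lowest located minimum at ωB97M-V/def2-TZVP//B3LYP-D3(BJ)/def2-SVP in the gas phase that comes to 35.6 kcal/mol.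

From where do you count? The minimum at the reactant end of the path is a starting point of its own, and from there you find a barrier in electronic energy above the minimum at the reactant end of the path at ωB97M-V/def2-TZVP//B3LYP-D3(BJ)/def2-SVP in the gas phase that comes to 37.1 kcal/mol.

And the two ends of the step? Here the computed result is a reaction energy of -19.7 kcal/mol in electronic energy between the separate, relaxed molecules of the two sides at ωB97M-V/def2-TZVP//B3LYP-D3(BJ)/def2-SVP in the gas phase. The blind forecast of -22.0 kcal/mol for the reaction energy in electronic energy between the separate, relaxed molecules of the two sides at ωB97M-V/def2-TZVP//B3LYP-D3(BJ)/def2-SVP in the gas phase was 2.3 kcal/mol too low.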